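In `O=C1CC[N+:9](=[CH2:7])[N-:8]1` the reacting atoms stand in a ring and on it. N9 carries the positive charge and a double bond to the methylene C7. N8 carries the negative charge, is bonded to N9 and sits next to the ring carbonyl. This ring has five members. In `COC(=O)C[N:3]=[CH2:1]` the methylene C1 is double bonded to N3, and N3 bears a methylene group that leads on to the methyl ester group.

What becomes of these atoms? The step as drawn is `O=C1CC[N+:9](=[CH2:7])[N-:8]1.COC(=O)C[N:3]=[CH2:1]>>COC(=O)C[N:3]1[CH2:7][N:9]2CCC(=O)[N:8]2[CH2:1]1`. The step drawn here, read from left to right, is a 1,3-dipolar cycloaddition of an azomethine imine to an imine. C7-N3 forms and N8-C1 forms. C7-N9 drops to a single bond, and N3-C1 drops to a single bond. The product holds a new five-membered ring, fused to the old one. The transition state of this path has the endo shape.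

How high does that transition state stand? One saddle point can carry several numbers, so the question splits in two: which number is meant by the barrier, and where do the others lie beside it? Start with the convention: here the level is ωB97M-V/def2-TZVP//B3LYP-D3(BJ)/def2-SVP in the gas phase, energies are told in electronic energy and a barrier is measured from the separated molecules, save where something else is named. For the bare saddle point, the calculation gives a barrier that comes to 5.6 kcal/mol in electronic energy above the separated molecules at ωB97M-V/def2-TZVP//B3LYP-D3(BJ)/def2-SVP in the gas phase.

What happens once the vibrations of the molecules are counted? Zero-point energy is the energy of vibration that a molecule retains even in its lowest vibrational state. With that term included, the step has a barrier that comes to 8.4 kcal/mol in electronic energy with zero-point energy above the separated molecules at ωB97M-V/def2-TZVP//B3LYP-D3(BJ)/def2-SVP in the gas phase.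

Where does enthalpy place the same saddle point? The step shows a barrier that comes to 7.3 kcal/mol in enthalpy above the separated molecules at ωB97M-V/def2-TZVP//B3LYP-D3(BJ)/def2-SVP in the gas phase.

And free energy? In its harmonic form, this kind of energy yields a barrier that comes to 23.6 kcal/mol in free energy (harmonic, 1 atm) above the separated molecules at ωB97M-V/def2-TZVP//B3LYP-D3(BJ)/def2-SVP in the gas phase. For the size of that shift, at B3LYP-D3(BJ)/def2-SVP in the gas phase, free energy (harmonic, 1 atm) in place of electronic energy raises the barrier, counted from the separated molecules, by 18.0 kcal/mol.

What does the treatment of the low modes do to this number? Treated in this way, the saddle point has a barrier that comes to 23.2 kcal/mol in free energy (low modes after Grimme, 1 atm) above the separated molecules at ωB97M-V/def2-TZVP//B3LYP-D3(BJ)/def2-SVP in the gas phase.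

Which standard state is meant? That choice remains open for both treatments. The harmonic free energy at the other state comes out as a barrier that comes to 21.7 kcal/mol in free energy (harmonic, 1 M) above the separated molecules at ωB97M-V/def2-TZVP//B3LYP-D3(BJ)/def2-SVP in the gas phase. With the low modes treated as before, the same state brings a barrier that comes to 21.3 kcal/mol in free energy (low modes after Grimme, 1 M) above the separated molecules at ωB97M-V/def2-TZVP//B3LYP-D3(BJ)/def2-SVP in the gas phase.

Where does the step lead once the saddle point is passed? The calculation assigns it a -26.9 kcal/mol reaction energy in electronic energy between the minima at the two ends of the path at ωB97M-V/def2-TZVP//B3LYP-D3(BJ)/def2-SVP in the gas phase. The same path also shows a -23.7 kcal/mol reaction energy in electronic energy between the minima at the two ends of the path at B3LYP-D3(BJ)/def2-SVP in the gas phase.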